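How high is the barrier for this step, and what does its transition state look like?

Begin with what a forecaster could see. It had the structures, the bonds that change, the level and the medium, and it had no number of the calculation. The step as drawn is `C[CH:6]=[N+:5]=[N-:4].COc1cccc(C[C:8]#[CH:7])c1>>COc1cccc(C[C:8]2=[CH:7][N:4]=[N:5][C@@H:6]2C)c1`. As drawn, from left to right, this step is a 1,3-dipolar cycloaddition of a diazo compound to an alkyne. Read the atoms off the drawing: partner A is `C[CH:6]=[N+:5]=[N-:4]`, which bears N4, N5 and C6, and partner B is `[CH:7]#[C:8]Cc1cccc(OC)c1`, which bears C7 and C8. C6 carries a methyl group and a hydrogen, N4 is the terminal nitrogen, and N5 between them bears the formal positive charge. C7 is the terminal alkyne carbon, and C8 carries the methylene arm to the methoxy-substituted benzene ring. C6-C8 and N4-C7 form, so a ring of five atoms closes.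

The forecaster reasoned that this orientation would bring two substituted carbons together. It thought the nucleophilic carbon end of the dipole would be directed at the less electrophilic alkyne carbon. Both effects should raise the barrier. The cost of bringing two molecules together should add to it as well. For the geometry, the forecaster reasoned that the methyl on C6 and the arm on C8 should push those two carbons apart somewhat. It expected N4-C7 to be somewhat longer than C6-C8 at the transition state. The forecaster reasoned that two sigma bonds forming at the expense of pi bonds should make the step strongly exergonic. It expected an early transition state for that reason, with long forming bonds.

Now to the calculation. Unless something else is named, barriers are counted from the separated molecules and given in free energy (harmonic, 1 atm), in the gas phase, at ωB97M-V/def2-TZVP//B3LYP-D3(BJ)/def2-SVP. Along the path the bonds change in one stage. The step as a whole carries a reaction energy of -40.8 kcal/mol in free energy (harmonic, 1 atm) between the separate, relaxed molecules of the two sides at ωB97M-V/def2-TZVP//B3LYP-D3(BJ)/def2-SVP in the gas phase. A first figure for the climb is a 10.2 kcal/mol barrier in electronic energy above the separated molecules at B3LYP-D3(BJ)/def2-SVP in the gas phase. The calculation then arrives at a 28.0 kcal/mol barrier in free energy (harmonic, 1 atm) above the separated molecules at ωB97M-V/def2-TZVP//B3LYP-D3(BJ)/def2-SVP in the gas phase. The blind forecast of 30.0 kcal/mol for the barrier in free energy (harmonic, 1 atm) above the separated molecules at ωB97M-V/def2-TZVP//B3LYP-D3(BJ)/def2-SVP in the gas phase turned out 2.0 kcal/mol too high, which counts as a hit.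

Take the two new bonds one at a time. Beside C6-C8 measuring 1.50 Å at the product end of the path, the optimised structure has C6-C8 measuring 2.27 Å at the transition state. The forecast of 2.28 Å for C6-C8 turned out 0.01 Å too long, which counts as a hit. For the carbon-nitrogen bond, set N4-C7 measuring 1.43 Å at the product end of the path next to N4-C7 measuring 2.31 Å at the transition state. The forecast of 2.40 Å for N4-C7 turned out 0.09 Å too long, which counts as a hit.

To go on, we need a measure: by bond order is meant the Wiberg bond order in the IAO basis, by charge the IAO charge, at B3LYP-D3(BJ)/def2-SVP. Charge has moved between the molecules by the saddle point. Partner A has given up 0.11 e of charge at the transition state, and partner B has taken up 0.11 e of charge at the transition state. On the orbital side, the gap from the HOMO of partner B to the LUMO of partner A at B3LYP-D3(BJ)/def2-SVP, 4.8 eV, is smaller than the gap from the HOMO of partner A to the LUMO of partner B at B3LYP-D3(BJ)/def2-SVP, 5.5 eV.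

What does it cost to distort each partner into the shape of the saddle point? The electronic distortion energy of partner B at B3LYP-D3(BJ)/def2-SVP in the gas phase, 10.5 kcal/mol, is smaller than that of partner A, 16.2 kcal/mol. The calculation sets beside these an electronic interaction energy of -16.6 kcal/mol between the two distorted partners at the transition state at B3LYP-D3(BJ)/def2-SVP in the gas phase.

Now the bonds themselves at the saddle point. The bond order of C6-C8 at the transition state, 0.29, and that of N4-C7, 0.26, are about the same. The bonds already present in the two molecules carry a bond order of 1.31 for C6-N5 at the transition state, a bond order of 2.57 for C8-C7 and a bond order of 2.28 for N5-N4. C6-C8 has made 29% of its change in bond order, and N4-C7 has made 24% of its change in bond order. The calculation also reports a synchronicity of 0.89 at the transition state. The two forming bonds have made 26% of their change in bond order on average at the transition state. The blind forecast that the transition state would be early holds: the transition state is early.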